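What do the drawn structures alone say? The methyl member is `C=[C:4]([CH3:3])[C:1](C)(C)[N:6]=O`, the hydrogen member `C=[C:4]([CH3:3])[CH:1](C)[N:6]=O`. In both, C4 carries a terminal methylene group and the methyl carbon C3, and it is bonded to the saturated carbon C1, which carries the nitroso nitrogen N6. Between reactant and products, C3-N6 forms, C3-C4 breaks and C1-N6 breaks. The products are an allene and nitrosomethane, as in `C=[C:4]([CH3:3])[C:1](C)(C)[N:6]=O>>C=[C:4]=[C:1](C)C.O=[N:6][CH3:3]`. The reacting atoms C1, C4, C3 and N6 form a ring of four atoms at the transition state.

What is changed, and where? One group on C1 is a methyl group in one member and a hydrogen in the other. C1 is itself a reacting atom: it gives up its bond to N6.

What would one expect from that alone? The forecaster reasoned that C1 would take on partial positive and radical-like character as its bond to N6 stretches, and that it would begin to flatten toward the allene terminus. It reasoned that two alkyl groups on C1 should stabilise such a centre, and that they should weaken the bond to nitrogen in the reactant itself. The forecaster expected the methyl member to have the lower barrier. It expected the gap to stay small, since in its view C1 is only one of the four atoms of the ring.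

Before any energy is quoted, one has to know how it is counted: barriers are counted from the reactant as the data set optimised it on its own; unless something else is named they are given in electronic energy, in the gas phase, at B3LYP-D3/TZVP. The energies are the RGD1 data set's own, at B3LYP-D3/TZVP; the set assigned each saddle point to its reaction with a trained classifier and reports no path followed from any of them at a DFT level; bond orders and charges are ours, at B3LYP-D3(BJ)/def2-SVP on the data set's geometries.

On which member has which barrier: the blind forecast that the methyl member would have the lower barrier holds: the barrier in electronic energy at B3LYP-D3/TZVP in the gas phase (above the reactant as the data set optimised it on its own) for the hydrogen member, 76.0 kcal/mol, is higher than that for the methyl member, 72.5 kcal/mol. The size of the gap is the next thing to ask about, and the barrier in electronic energy at B3LYP-D3/TZVP in the gas phase (above the reactant as the data set optimised it on its own) of the methyl member lies 3.5 kcal/mol below that of the hydrogen member. The blind forecast of 4.0 kcal/mol for the gap by which the methyl member would lie below the other, both barriers taken in electronic energy at B3LYP-D3/TZVP in the gas phase (above the reactant as the data set optimised it on its own), came out 0.5 kcal/mol too large, which counts as a hit.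

How does each saddle point look? A word on the yardstick comes in here: bond orders are Wiberg bond orders in the IAO basis, at B3LYP-D3(BJ)/def2-SVP on the data set's geometries. The changed group stands on C1. The bond to ask about is C1-N6, set against the other breaking bond. In the one member, at the transition state of the methyl member, C1-N6 is less advanced than C3-C4. In the other, C3-C4 is further along than C1-N6 at the transition state of the hydrogen member. As to where the saddle point stands between the two sides, the transition state is central in both members. Setting lengths and shares side by side, the calculation finds that the two members are about the same in the C3-N6 distance, the C3-C4 distance, the C1-N6 distance, the mean share of their change in bond order that the three forming and breaking bonds have made and the synchronicity, all at the transition state.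

What remains is the energy of the whole step: the reaction energy in electronic energy at B3LYP-D3/TZVP in the gas phase (between the molecules of the two sides, each as the data set optimised it on its own) for the hydrogen member, 33.4 kcal/mol, is higher than that for the methyl member, 31.6 kcal/mol.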